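In `[CH2:4]=[S+:5][O-:2].C/[CH:7]=[CH:1]\c1cccnc1>>C[C@H:7]1[CH2:4][S:5][O:2][C@H:1]1c1cccnc1` the bonds to make are C4-C7 and O2-C1. Both are new single bonds, and each joins an atom of one molecule to an atom of the other. No bond is lost as drawn.

As drawn, from left to right, this step is a 1,3-dipolar cycloaddition of a sulfine (a thiocarbonyl oxide) to an alkene.

Now the partners, atom by atom. The sulfine is a chain of three heavy atoms: the methylene end C4, then S5, then O2. As drawn, C4-S5 is a double bond, S5 carries the formal plus charge and O2 the formal minus charge. C4 bears two hydrogens and no other group. O2 is bonded to S5 alone.

The alkene has C7 and C1 as its two double-bonded carbons, each with one hydrogen. C7 carries a methyl group. C1 carries a pyridine ring, attached through the ring carbon meta to the ring nitrogen. The methyl group and the pyridine ring are drawn cis across C7-C1.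

Note to self: keep the mapping straight when redrawing this. C4, the methylene end, goes onto C7, the carbon with the methyl group. O2 goes onto C1, the carbon with the pyridine ring.

Then the bookkeeping of the remaining bonds. C4-S5 drops to a single bond. C7-C1 drops to a single bond. S5-O2 is drawn as a single bond on both sides of the arrow. The product carries no formal charges.

The product ring runs C7, C4, S5, O2, C1 and back to C7: five ring atoms, all joined by single bonds, with sulfur and oxygen side by side. C4 is now a ring methylene between C7 and S5. C7 keeps its methyl group and C1 keeps its pyridine ring, and both carbons are drawn as stereocentres. The pyridine ring therefore stands on the ring carbon bonded to O2, and the methyl group on the ring carbon bonded to C4.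

At the saddle point the reacting atoms form a ring of five atoms, and the shape is exo. The path was followed from that saddle point down to both ends. How far have C4-C7 and O2-C1 come there, and where does this step stand among its like?

Energies are electronic, at B3LYP-D3(BJ)/def2-SVP in the gas phase, counted from the complex of the two partners; how far a bond has come means the share made of its change in Wiberg bond order between the path's two ends. The barrier comes to 18.5 kcal/mol, the reaction energy to -35.0 kcal/mol. The saddle point in numbers: C4-C7 2.12 Å (bond order 0.43) and O2-C1 2.42 Å (bond order 0.23). On the mean the two forming bonds have come 33% of their way at the saddle point; the 299 steps of its class computed alike show a median of 37%, eight of ten between 33% and 39%: this step lies at the lower edge of that span, within a point of its end. Cut in two at their median reaction energy, -30.6 kcal/mol, these steps part so: the more downhill half has its saddle points at a median of 36%, the other half at 38%: in this class the bonds have come less far at the saddle points of the more downhill steps; this step is of the more downhill half. Taken class by class, 87 classes computed alike: the classes' saddle points lie at a median of 27% in the third with the most downhill median reaction energies (-107.9 kcal/mol to -31.5 kcal/mol), 39% in the middle third, 51% in the third at the uphill end (-9.5 kcal/mol to +39.7 kcal/mol); this step's class, at -30.6 kcal/mol, belongs to the middle third; for related steps textbooks know this direction, the more downhill the earlier the saddle point, as the Hammond postulate. Within 4 points of the median of this step's class: there lie eight of ten or more of its steps, and so much a next step of the class has to allow for; less far the more downhill that next step is. The def2-SVP basis is too small for the bonds of oxidised sulfur. On the same geometries the more reliable ωB97M-V/def2-TZVP gives this step a barrier of 27.7 kcal/mol and a reaction energy of -28.9 kcal/mol. At ωB97M-V/def2-TZVP the median reaction energy for this step's class would be about -27 kcal/mol in place of -30.6 kcal/mol.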